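Question: for the step `C[C:5]#[N+:6][N-:1]c1ccccc1.FC(F)(F)[N:3]=[CH2:4]>>C[C:5]1=[N:6][N:1](c2ccccc2)[CH2:4][N:3]1C(F)(F)F`, which bonds change, what is the transition state like, and how high is the barrier?

As drawn, a methyl group sits on C5 and a phenyl ring on N1, while N6 stands between these two atoms with a formal positive charge and N1 bears a formal negative charge. In the other molecule a trifluoromethyl group sits on N3, and C4 is a methylene end. As drawn, from left to right, this step is a 1,3-dipolar cycloaddition of a nitrile imine to an imine. Partner A is `C[C:5]#[N+:6][N-:1]c1ccccc1`, which bears N1, C5 and N6, and partner B is `[CH2:4]=[N:3]C(F)(F)F`, which bears N3 and C4.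

Two bonds form, C5-N3 and N1-C4, and the product holds a five-membered ring. N3-C4 drops to a single bond. C5-N6 is drawn triple in partner A and double in the product.

Does the path pass through a separate stage for each new bond? Along the path the bonds change in one stage.

How long are the new bonds at the saddle point? The optimised structure, with a single imaginary frequency of 268i cm-1, has C5-N3 at 2.30 Å and N1-C4 at 2.18 Å at the transition state. The end of the path has C5-N3 measuring 1.42 Å at the product end of the path and N1-C4 measuring 1.46 Å. In the motion across the saddle point, of the stretching of the two forming bonds in the imaginary mode, C5-N3 makes up 64%.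

How far has each bond changed? The charges are IAO charges and the bond orders are of Wiberg's kind, in the IAO basis, at B3LYP-D3(BJ)/def2-SVP. The saddle point shows a C5-N3 bond order of 0.20 at the transition state and an N1-C4 bond order of 0.31. Of the bonds already present in the partners, it has a C5-N6 bond order of 2.20, an N3-C4 bond order of 1.60 and an N6-N1 bond order of 1.31. On average the two forming bonds stand at 24% of their change in bond order. Where does this point lie between reactants and product? This is an early transition state.

Which partner gives electrons? At the saddle point, partner A has given up 0.18 e of charge at the transition state, and partner B has taken up 0.18 e of charge at the transition state. Among the frontier orbitals of the separate molecules, the gap from the HOMO of partner B to the LUMO of partner A at B3LYP-D3(BJ)/def2-SVP, 7.4 eV, is larger than the gap from the HOMO of partner A to the LUMO of partner B at B3LYP-D3(BJ)/def2-SVP, 3.7 eV.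

What does it cost to bend each partner into shape? Energies are given in free energy (harmonic, 1 atm) at ωB97X-D/def2-TZVP//B3LYP-D3(BJ)/def2-SVP in the gas phase, unless something else is named, and a barrier is counted from the separated molecules. In the calculation, the electronic distortion energy of partner B at B3LYP-D3(BJ)/def2-SVP in the gas phase, 5.2 kcal/mol, is smaller than that of partner A, 11.2 kcal/mol. The same structure has an electronic interaction energy of -22.7 kcal/mol between the two distorted partners at the transition state at B3LYP-D3(BJ)/def2-SVP in the gas phase.

How high is the climb, and where does the step end? The calculation gives a 13.3 kcal/mol barrier in free energy (harmonic, 1 atm) above the separated molecules at ωB97X-D/def2-TZVP//B3LYP-D3(BJ)/def2-SVP in the gas phase. The step ends with a reaction energy of -45.3 kcal/mol in free energy (harmonic, 1 atm) between the separate, relaxed molecules of the two sides at ωB97X-D/def2-TZVP//B3LYP-D3(BJ)/def2-SVP in the gas phase.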